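Question: for the rearrangement `COC/[CH:8]=[CH:9]/[CH2:4][O:2][C:3](C)=[CH2:7]>>COC[C@@H:8]([CH2:7][C:3](C)=[O:2])[CH:9]=[CH2:4]`, state which bonds change, then follow the computed path from the reactant end to the product end and locate the transition state on it.

Answer. Start with what the drawn structures show. In the reactant `COC/[CH:8]=[CH:9]/[CH2:4][O:2][C:3](C)=[CH2:7]` the oxygen O2 links two unsaturated fragments. On one side it is bonded to C3, which carries a methyl group and is doubly bonded to the terminal methylene carbon C7. On the other side it is bonded to the methylene carbon C4, which is attached to C9. C9 is doubly bonded to C8, and C8 carries a methoxymethyl group. Read in sequence, the atoms C7, C3, O2, C4, C9 and C8 make a chain of six.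

In the product `COC[C@@H:8]([CH2:7][C:3](C)=[O:2])[CH:9]=[CH2:4]` the two chain ends are joined, and the link in the middle of the chain is gone. C7-C8 forms. O2-C4 breaks. C3-O2 rises to a double bond, giving a methyl ketone. C4-C9 rises to a double bond, giving a terminal vinyl group. C7-C3 drops to a single bond, and C9-C8 drops to a single bond. C8 ends as a stereocentre bearing the methoxymethyl group, the vinyl group and the methylene carbon C7.

Three things remain open. Where on the path does the transition state lie? How far has each of the two bonds come there? How high is the barrier?

Two conventions are needed for the answers. On the bonds, bond orders are Wiberg bond orders in the IAO basis. On the energies, the level is B3LYP-D3(BJ)/def2-SVP in the gas phase and the energies are given in electronic energy, unless something else is named; a barrier is counted from the minimum at the reactant end of the path.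

The shape comes next. At the transition state the reacting atoms form a ring of six atoms, and the calculation finds this ring in the boat form. As for the course of the path, the path runs in one stage.

Now the top of the path, where the two things to look at are the gap between the chain ends C7 and C8 and the stretched link between O2 and C4. In the calculation, at 42% of the stretch of the path in which the bonds change the electronic energy at B3LYP-D3(BJ)/def2-SVP in the gas phase is 29.5 kcal/mol above the minimum at the reactant end of the path, with C7-C8 at 2.40 Å (bond order 0.29), O2-C4 at 1.95 Å (0.41). This is the saddle point itself: the transition state comes at 42% of the stretch of the path in which the bonds change. On its position, judged by how far the bond changes have come, the transition state is central. On the two bonds, at the transition state, O2-C4 is further along than C7-C8. The halfway marks of both bonds are also computed: O2-C4 is half changed at 37% of the stretch of the path in which the bonds change, and C7-C8 is half changed at 56% of that stretch.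

The height of this point is the barrier. The path's own value is a 29.5 kcal/mol barrier in electronic energy above the minimum at the reactant end of the path at B3LYP-D3(BJ)/def2-SVP in the gas phase. A single-point energy on the same geometries yields a 35.4 kcal/mol barrier in electronic energy above the minimum at the reactant end of the path at ωB97M-V/def2-TZVP//B3LYP-D3(BJ)/def2-SVP in the gas phase.

What is left is the product end of the stretch, where the same two distances are to be read again along with the energy: at 99% of the stretch of the path in which the bonds change the electronic energy at B3LYP-D3(BJ)/def2-SVP in the gas phase is 0.2 kcal/mol above the minimum at the reactant end of the path, with C7-C8 at 1.68 Å (bond order 0.91), O2-C4 at 2.48 Å (0.03).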